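Start with the frontier orbitals of the step `C/[CH:5]=[CH:8]/[CH:3]=[CH:4]/C.C1CC1[C:9](C1CC1)=[S:7]>>C[C@H:5]1[CH:8]=[CH:3][C@@H:4](C)[S:7][C:9]1(C1CC1)C1CC1`: whose orbitals are they? Partner A is `C/[CH:5]=[CH:8]/[CH:3]=[CH:4]/C`, which bears C3, C4, C5 and C8, and partner B is `[S:7]=[C:9](C1CC1)C1CC1`, which bears S7 and C9. The calculation places the HOMO of partner A at -5.9 eV at B3LYP-D3(BJ)/def2-SVP and the LUMO of partner A at -0.6 eV at B3LYP-D3(BJ)/def2-SVP. On the other side stand the HOMO of partner B at -5.9 eV at B3LYP-D3(BJ)/def2-SVP and the LUMO of partner B at -1.8 eV at B3LYP-D3(BJ)/def2-SVP. Two pairings of a filled with an empty orbital are open, so which of them has the narrower gap? The gap from the HOMO of partner A to the LUMO of partner B at B3LYP-D3(BJ)/def2-SVP, 4.2 eV, is smaller than the gap from the HOMO of partner B to the LUMO of partner A at B3LYP-D3(BJ)/def2-SVP, 5.3 eV. A gap is still only a property of the separate molecules, so what has to be known next is where charge really goes once they meet. By bond order is meant the Wiberg bond order in the IAO basis, by charge the IAO charge, at B3LYP-D3(BJ)/def2-SVP. At the saddle point, partner A has given up 0.14 e of charge at the transition state, and partner B has taken up 0.14 e of charge at the transition state.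

Now the drawing itself, and what it demands. As drawn, from left to right, this step is a hetero-Diels-Alder reaction of a diene with a thiocarbonyl compound. Two bonds form, C5-C9 and C4-S7, and they close a six-membered ring. C9-S7 drops to a single bond, C5-C8 and C3-C4 drop to single bonds, and C8-C3 rises to a double bond. C4 and C5 each carry a methyl group, and C9 carries two cyclopropyl rings. The two ends of the new ring thus differ: one new bond joins carbon to carbon, the other carbon to sulfur. Do the two bonds then advance unequally, and where between the two ends of the path does the saddle point lie?

Lengths alone settle neither question, yet they are the place to begin. The optimised saddle point has a single imaginary frequency of 400i cm-1 and C5-C9 at 2.28 Å and C4-S7 at 2.39 Å at the transition state. For comparison, the finished ring has C5-C9 at 1.57 Å at the product end of the path and C4-S7 at 1.86 Å. What do the bond orders say? The saddle point has C5-C9 with a bond order of 0.37 at the transition state and C4-S7 with a bond order of 0.41. At the transition state, C4-S7 and C5-C9 are about equally far along. Taking the pair as one, the two forming bonds have made 40% of their change in bond order on average at the transition state, and the transition state is central. Is any intermediate hiding along the way? In the calculation, along the path the bonds change in one stage.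

Only now comes the question of height. Energies are given in electronic energy at ωB97M-V/def2-TZVP//B3LYP-D3(BJ)/def2-SVP in the gas phase and a barrier is counted from the separated molecules, unless something else is named. The climb comes out as a 16.2 kcal/mol barrier in electronic energy above the separated molecules at ωB97M-V/def2-TZVP//B3LYP-D3(BJ)/def2-SVP in the gas phase. What does it cost to bend each partner into shape, and what is paid back? The 20.0 kcal/mol of electronic energy to distort partner A, the 11.2 kcal/mol of electronic energy to distort partner B and the electronic interaction energy of -20.7 kcal/mol between them add up to the barrier of 10.5 kcal/mol in electronic energy above the separated molecules at B3LYP-D3(BJ)/def2-SVP in the gas phase. And where does the step end? The path closes with a reaction energy of -27.5 kcal/mol in electronic energy between the separate, relaxed molecules of the two sides at ωB97M-V/def2-TZVP//B3LYP-D3(BJ)/def2-SVP in the gas phase.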